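How high is the barrier for this step, and how long are the two changing bonds at its transition state: `c12c(n(c(o1)=O)CN(C)CC1CCCC1)c[c:6](cc2)[Cl:2].c1(F)cc[c:1](cc1)[O-:8]>>c12c[c:6]([O:8][c:1]3ccc(cc3)F)ccc2oc(n1CN(CC1CCCC1)C)=O.[Cl-:2]`?

The forecaster thought that C6 was only weakly activated because no nitro or cyano group stood there to hold negative charge. It reasoned that C6 stood para to the ring oxygen and meta to the ring nitrogen. It thought that the acylated ring oxygen would withdraw somewhat by induction, while its lone pairs should donate a little into that position.

Now look at the drawing with me. In kind, the step is an attack of an anion at a halogen-bearing aromatic carbon. The substrate is a benzene ring fused to a five-membered ring that holds one nitrogen, one oxygen and a carbonyl group. Cl2 stands on C6 of the benzene ring, and the ring nitrogen carries a side chain that ends in a cyclopentyl group. The 4-fluorophenoxide bears its negative charge on O8, which is bonded to C1. The C6-O8 bond forms and the C6-Cl2 bond breaks. In the products O8 is bonded to both C6 and C1, and Cl2 stands apart as chloride.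

The forecaster judged the 4-fluorophenoxide a delocalized and fairly poor nucleophile. The forecaster assumed that ion-dipole attraction would lower the electronic barrier. It reasoned that bringing two molecules together would cost free energy at standard pressure. In the forecaster's view the poor activation and that cost would decide the barrier. The forecaster reasoned that a poorly activated ring would give a fairly late and central transition state. It expected C6-O8 to be fairly short there and C6-Cl2 to be stretched beyond its normal length.

Now let us turn to the calculation. Energies and geometries were obtained with a neural network potential named OrbMol v2. For the energies, barriers count from the separated molecules, in gas-phase free energy (1 atm, 298 K, low modes after Grimme). The step carries a 20.3 kcal/mol barrier, and the blind forecast of 27.0 kcal/mol for the barrier lies 6.7 kcal/mol over the calculated value. Across the whole step the computation yields a reaction energy of -12.5 kcal/mol, between the separate, relaxed molecules of both sides. The path began from a single starting conformer.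

Next come the bonds. On this question, GFN2-xTB provided the Wiberg bond orders and the charges. The saddle point holds a C6-O8 bond order of 0.65 in the transition structure, a C6-Cl2 bond order of 0.81 and a C1-O8 bond order of 1.13.

Take the bond that forms. The computed structure shows C6-O8 of length 1.64 Å at the transition state. The guess of 1.82 Å for C6-O8 is 0.18 Å longer than the calculated value. The product shows C6-O8 at 1.38 Å in the path's last minimum.

Finally, take the bond that breaks. The reactant shows C6-Cl2 of length 1.75 Å in the path's first minimum. The saddle point has C6-Cl2 measuring 1.87 Å in the transition state; the guess of 2.18 Å for C6-Cl2 is 0.31 Å longer than the calculated value. The potential imitates ωB97M-V with def2-TZVPD. The energy of the saddle point was lowered by three tenths of a kcal/mol, to match DFT on steps of this kind.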